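`C1CC1[N+:9](=[CH2:1])[O-:4].FC(F)(F)[C:3]1=[CH:2]CCC1`

"If the group on C3 of the cyclopentene changes from trifluoromethyl to nitro, what happens to its cycloaddition with the nitrone?"

Good question, and we can begin with the drawings. The trifluoromethyl member is `C1CC1[N+:9](=[CH2:1])[O-:4].FC(F)(F)[C:3]1=[CH:2]CCC1>>FC(F)(F)[C@:3]12CCC[C@H:2]1[CH2:1][N:9](C1CC1)[O:4]2`, and the nitro member is `C1CC1[N+:9](=[CH2:1])[O-:4].O=[N+]([O-])[C:3]1=[CH:2]CCC1>>O=[N+]([O-])[C@@:3]12CCC[C@@H:2]1[CH2:1][N:9](C1CC1)[O:4]2`. Both members use the nitrone `[CH2:1]=[N+:9]([O-:4])C1CC1`. Its methylene end C1 is double-bonded to N9, and N9 carries O4 and a three-membered carbon ring. The other partner is `FC(F)(F)[C:3]1=[CH:2]CCC1` in the first member and `O=[N+]([O-])[C:3]1=[CH:2]CCC1` in the second. Each is a five-membered ring with a double bond between C2 and C3. C2 carries one hydrogen, and C3 carries the group that varies.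

Now read off what must happen. Two bonds form: C1-C2 and O4-C3. The bond C2-C3 drops to a single bond, and so does C1-N9. In the drawn product, C1, C2, C3, O4 and N9 make up a new ring of five atoms. The varied group therefore sits directly on an atom that takes on a new bond, and right next to C2, the other such atom of the ring.

What could one foresee from this alone? The forecaster reasoned that the nitro group would pull down the empty orbital of the double bond through conjugation. It reasoned that the nitro group should also stabilize negative charge gathering on C3. It thought that the trifluoromethyl group would withdraw only inductively and would offer C3 no such conjugative help. The forecaster expected the nitro member to have the lower barrier, with a clear gap between the two members.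

For the energies, here the level is ωB97M-V/def2-TZVP//B3LYP-D3(BJ)/def2-SVP in the gas phase, energies are told in electronic energy and a barrier is measured from the separated molecules, save where something else is named. As to the order of the two members, the blind forecast that the nitro member would have the lower barrier holds: the barrier in electronic energy above the separated molecules at ωB97M-V/def2-TZVP//B3LYP-D3(BJ)/def2-SVP in the gas phase for the trifluoromethyl member, 12.8 kcal/mol, is higher than that for the nitro member, 8.9 kcal/mol. The blind forecast of 5.0 kcal/mol for the gap by which the nitro member would lie below the other, both barriers taken in electronic energy above the separated molecules at ωB97M-V/def2-TZVP//B3LYP-D3(BJ)/def2-SVP in the gas phase, came out 1.1 kcal/mol too large, which counts as a hit. Going from the trifluoromethyl member to the nitro member, the barrier in electronic energy above the separated molecules at ωB97M-V/def2-TZVP//B3LYP-D3(BJ)/def2-SVP in the gas phase of the nitro member lies 3.9 kcal/mol below that of the trifluoromethyl member.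

Next, look inside the two transition states. A word on terms comes here: by bond order is meant the Wiberg bond order in the IAO basis, by charge the IAO charge, at B3LYP-D3(BJ)/def2-SVP. The group stands on C3. The next bond to ask about is O4-C3. The share of its change in bond order that O4-C3 has made at the transition state of the trifluoromethyl member, 32%, is larger than that at the transition state of the nitro member, 24%.

The other new bond is C1-C2, at the methylene end of the nitrone. The two members are about the same in the share of its change in bond order that C1-C2 has made and the charge on C1, all at the transition state. Within the nitro member, C1-C2 is further along than O4-C3 at the transition state of the nitro member. The transition state is early in both members.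

What about the atom that bears the group? The charge on C3 at the transition state of the trifluoromethyl member, 0.00 e, is more negative than that at the transition state of the nitro member, 0.08 e. The two remaining reacting atoms of interest are O4 and C2. The trifluoromethyl member shows -0.43 e on O4 at the transition state of the trifluoromethyl member and -0.16 e on C2. The nitro member shows -0.41 e on O4 at the transition state of the nitro member and -0.14 e on C2.

Then look at where the step ends. On the product side, the reaction energy in electronic energy between the separate, relaxed molecules of the two sides at ωB97M-V/def2-TZVP//B3LYP-D3(BJ)/def2-SVP in the gas phase for the trifluoromethyl member, -39.2 kcal/mol, is higher than that for the nitro member, -41.8 kcal/mol.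

One pair of barriers remains for you to set beside the first pair: the barrier in electronic energy above the separated molecules at B3LYP-D3(BJ)/def2-SVP in the gas phase for the trifluoromethyl member, 7.1 kcal/mol, is higher than that for the nitro member, 2.6 kcal/mol.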